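How close can someone get to this transition state from the drawn structures alone, and where does the estimate miss?

Start with what the forecaster had to work with. It could see the structures, the bonds that change, the level, the medium and what was asked. It could see no number of the calculation, so every guess came from reading the molecules.

Here is the step as drawn: `Cl[C:5]1=[CH:7]C[CH:6]=[CH:9]1.C[Si](C)(C)C[CH:2]=[O:8]>>C[Si](C)(C)C[C@@H:2]1[C@H:6]2C[C@H:7]([C:5](Cl)=[CH:9]2)[O:8]1`.

As drawn, from left to right, this step is a hetero-Diels-Alder reaction of a diene with a heterodienophile.

Now read the two molecules carefully. Partner A is `Cl[C:5]1=[CH:7]C[CH:6]=[CH:9]1`, which bears C5, C6, C7 and C9, and partner B is `C[Si](C)(C)C[CH:2]=[O:8]`, which bears C2 and O8. Partner A is a five-membered ring with chlorine on C5. The double bonds C5-C7 and C6-C9 are joined through C5-C9, and a methylene group links C6 back to C7. Partner B is an aldehyde: C2 is the carbonyl carbon, O8 is its oxygen, and C2 carries the trimethylsilylmethyl group. C6-C2 and C7-O8 are the new bonds. C9-C5 rises to a double bond, C6-C9 drops to a single bond, C5-C7 drops to a single bond, and C2-O8 drops to a single bond.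

From there the forecaster began with the cost of the step. The forecaster reasoned that an aldehyde without a catalyst or acid should be a poor dienophile, so it expected the barrier to show that. The forecaster reasoned that a polar carbonyl should keep the two new bonds from forming to the same extent. It expected C6-C2 to join a nucleophilic diene end to an electrophilic carbonyl carbon, and that bond should be the closer one to its final length. The forecaster thought that oxygen should be reluctant to give up its lone-pair character, so C7-O8 should stay clearly longer at the transition state. It expected the chlorine on C5 to slow the oxygen end slightly. The forecaster concluded that the transition state should be central, since the overall degree of bond formation should be intermediate.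

Now take the calculation piece by piece. Begin with the saddle point itself, an endo transition state in which the reacting atoms form a ring of six atoms. It has a single imaginary frequency of 579i cm-1, and the path runs in one stage.

Look next at the carbon end, where the optimised structure has C6-C2 at 2.01 Å at the transition state. The forecast of 2.05 Å for C6-C2 came out 0.04 Å too long, which counts as a hit.

The oxygen end comes next, with C7-O8 at 2.00 Å. The forecast of 2.40 Å for C7-O8 came out 0.40 Å too long.

For scale, the finished bonds stand at C6-C2 at 1.57 Å at the product end of the path and C7-O8 at 1.44 Å.

Distances need a second measure beside them. The charges are IAO charges and the bond orders are of Wiberg's kind, in the IAO basis. The new bonds carry a C6-C2 bond order of 0.49 at the transition state and a C7-O8 bond order of 0.38. In the old framework the computed structure has a C9-C5 bond order of 1.43, a C6-C9 bond order of 1.33 and a C5-C7 bond order of 1.35, and the carbonyl bond stands at a C2-O8 bond order of 1.36.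

How far along is the whole event? C6-C2 has covered 52% of the way to its product bond order, and C7-O8 has covered 41% of the way to its product bond order. The two forming bonds have made 47% of their change in bond order on average. The blind forecast that the transition state would be central holds: the transition state is central.

Charge moves between the molecules as well: partner A has given up 0.22 e of charge at the transition state, and partner B has taken up 0.22 e of charge at the transition state.

That leaves the energy, the question the forecaster started from. Unless something else is named, barriers are counted from the separated molecules and given in electronic energy, in the gas phase, at B3LYP-D3(BJ)/def2-SVP. For the step as a whole, the calculation reports a reaction energy that comes to -8.5 kcal/mol between the separate, relaxed molecules of the two sides, in electronic energy at B3LYP-D3(BJ)/def2-SVP in the gas phase.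

Three other methods on the same structures deserve a look. One yields a barrier that comes to 21.2 kcal/mol above the separated molecules, in electronic energy at M06-2X/6-31G(d)//B3LYP-D3(BJ)/def2-SVP in the gas phase. A second yields a barrier that comes to 25.5 kcal/mol above the separated molecules, in electronic energy at M06-2X/def2-TZVP//B3LYP-D3(BJ)/def2-SVP in the gas phase. A third yields a barrier that comes to 24.3 kcal/mol above the separated molecules, in electronic energy at ωB97M-V/def2-TZVP//B3LYP-D3(BJ)/def2-SVP in the gas phase.

Back at the convention named above, the step has a barrier that comes to 20.1 kcal/mol above the separated molecules, in electronic energy at B3LYP-D3(BJ)/def2-SVP in the gas phase. The blind forecast of 25.0 kcal/mol for the barrier in electronic energy above the separated molecules at B3LYP-D3(BJ)/def2-SVP in the gas phase came out 4.9 kcal/mol too high.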